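Which bonds have to be made and which have to be broken in `[CH:2]#[N+:9][S-:1].C/[N:5]=[CH:4]/CC(F)(F)F>>C[N:5]1[S:1][N:9]=[CH:2][C@H:4]1CC(F)(F)F`, and how far apart do the two kinds of reaction energy lie for this step?

Two bonds have to be made: C2-C4 and S1-N5.

The step drawn here, read from left to right, is a 1,3-dipolar cycloaddition of a nitrile sulfide to an imine.

This way round is one of two ways in which these two partners could add; calculation alone does not settle which way such partners take in an experiment.

Start on the left, where two molecules stand. `[CH:2]#[N+:9][S-:1]` is the nitrile sulfide, a chain of three heavy atoms, C2, N9 and S1, with a formal positive charge on N9 and a formal negative charge on S1. One hydrogen sits on C2. `C/[N:5]=[CH:4]/CC(F)(F)F` is the imine, whose double bond joins N5 and C4. A methyl group sits on N5, and C4 carries one hydrogen and a methylene group that bears a trifluoromethyl group.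

On the right stands a single molecule, `C[N:5]1[S:1][N:9]=[CH:2][C@H:4]1CC(F)(F)F`, with a five-membered ring running N5, S1, N9, C2, C4. The new bond C2-C4 joins the carbon end of the nitrile sulfide to the imine carbon, and the new bond S1-N5 joins its sulfur end to the imine nitrogen. C4-N5 drops to a single bond. C2-N9 is drawn triple on the left and double on the right. Both of these are multiple bonds that give way in part, and neither pair of atoms comes apart. The drawing of the product carries no formal charges, and C4 is now a stereocentre, drawn with one definite configuration.

For both reaction energies the reactant side's energy is taken off the product side's: a difference between the separate, relaxed molecules of the two sides; the geometries, the harmonic frequencies and the energies all come from one level, B3LYP-D3(BJ)/def2-SVP in the gas phase; in this class two molecules become one.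

This step has an electronic reaction energy of -30.5 kcal/mol; with zero-point energy it stands at -25.8 kcal/mol: a correction of +4.7 kcal/mol.

Joining two molecules into one turns part of their free motion into vibrations; each vibration holds zero-point energy even at absolute zero, and the product side carries more of that energy.

Taking every class together, over 22,029 computed steps in which two molecules become one, none larger than 28 non-hydrogen atoms, the median correction is +4.5 kcal/mol, four in five from +3.4 kcal/mol to +5.6 kcal/mol; without a class to go by, the estimate is the electronic reaction energy plus 4.5 kcal/mol, give or take 1.1 kcal/mol. That margin comes from the classes counted, most of them cycloadditions, and holds less often outside them.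

Counting this class alone, 69 steps give a median correction of +3.9 kcal/mol, four in five between +3.4 kcal/mol and +4.7 kcal/mol; this step lies at the upper end of that range.

On a further step of the class the estimate of the reaction energy with zero-point energy is its electronic reaction energy plus 3.9 kcal/mol, give or take 0.8 kcal/mol, as far as that range reaches from the median; the margins told here describe the correction's spread, not the reaction energy's accuracy.

This step by the coarser rule: -26.0 kcal/mol, against -25.8 kcal/mol from the calculation, a gap of 0.2 kcal/mol, inside that rule's margin of 1.1 kcal/mol.

With the class known, -30.5 kcal/mol plus 3.9 kcal/mol comes to -26.6 kcal/mol, which leaves 0.8 kcal/mol to the computed -25.8 kcal/mol, inside the class's margin of 0.8 kcal/mol; on this step the rule by the count of molecules is the closer of the two. With the geometries unchanged, a better level, ωB97M-V/def2-TZVP, gives this step an electronic reaction energy of -38.5 kcal/mol.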